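`C[C@@]1(C(F)(F)F)C[C@H:5]2[C:2](=O)[O:8][C@@H:9]1[CH:4]=[CH:3]2`

Nothing here is taken on trust, so the drawing comes before anything else. C9 carries the ring oxygen O8 and stands next to a quaternary carbon that bears a methyl group and a trifluoromethyl group. C5 carries the carbonyl carbon C2 and stands next to a methylene group, which leads back to that same quaternary carbon. C3 and C4 are joined by a double bond, with C3 attached to C5 and C4 attached to C9. The reaction as drawn is `C[C@@]1(C(F)(F)F)C[C@H:5]2[C:2](=O)[O:8][C@@H:9]1[CH:4]=[CH:3]2>>O=[C:2]=[O:8].C[C@@]1(C(F)(F)F)C[CH:5]=[CH:3][CH:4]=[CH:9]1`. The step drawn here, read from left to right, is a retro-Diels-Alder loss of carbon dioxide from the bicyclic adduct of a 2-pyrone and an alkene.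

Two bonds break, C5-C2 and C9-O8. In the drawn structures, C5-C3 and C4-C9 rise to double bonds, C3-C4 drops to a single bond and O8-C2 rises to a double bond.

What could one foresee from the structures alone? The forecaster reasoned that two breaking bonds on one bridge should part through a single transition state with no intermediate. It reasoned that C9-O8 should be the weaker and more polarized bond and should run ahead. The forecaster expected C5-C2 to be the stronger bond and to lag. The forecaster argued that the release of so stable a small molecule should pull the transition state toward the reactant side. The forecaster thought that the reorganization of the pi system should keep it from being very early. The forecaster concluded that the transition state should be central. The forecaster reasoned that a bridged lactone of this type should need heating, and it guessed a barrier from that.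

Now the path itself. The level is B3LYP-D3(BJ)/def2-SVP in the gas phase, the energies are given in electronic energy and a barrier is counted from the minimum at the reactant end of the path, unless something else is named. By bond order is meant the Wiberg bond order in the IAO basis, by charge the IAO charge.

What do C5-C2 and C9-O8 measure on the way up? Once 23% of the stretch of the path in which the bonds change lies behind, the electronic energy at B3LYP-D3(BJ)/def2-SVP in the gas phase has come to 23.2 kcal/mol above the minimum at the reactant end of the path; C5-C2 measures 1.56 Å (bond order 0.87), C9-O8 measures 1.90 Å (0.64).

Which of the two bonds moves first? The blind forecast that C9-O8 would change before C5-C2 along the path holds: along the path C9-O8 changes before C5-C2. C9-O8 has made half of its change by 39% of the stretch of the path in which the bonds change, and C5-C2 has made half of its change by 60% of that stretch.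

How many stages does the change of C9-O8 and C5-C2 take? The blind forecast that the path would run in one stage holds: along the path the bonds change in one stage.

Where on the stretch does the transition state stand? 51% of the stretch of the path in which the bonds change lies before the transition state. C9-O8 is further along than C5-C2 at the transition state. As for its position, the blind forecast that the transition state would be central holds: early or late is judged here by the bond orders: on average the two breaking bonds have come 53% of their way at the transition state (early under 40%, late over 60%), which makes it central; the place on the way, in per cent of the stretch, is a second measure.

How high is the top? The calculation gives a 39.3 kcal/mol barrier in electronic energy above the minimum at the reactant end of the path at ωB97M-V/def2-TZVP//B3LYP-D3(BJ)/def2-SVP in the gas phase. Beside that stands a 32.4 kcal/mol barrier in electronic energy above the minimum at the reactant end of the path at B3LYP-D3(BJ)/def2-SVP in the gas phase. The blind forecast of 32.0 kcal/mol for the barrier in electronic energy above the minimum at the reactant end of the path at B3LYP-D3(BJ)/def2-SVP in the gas phase turned out 0.4 kcal/mol too low, which counts as a hit.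

What is left of C5-C2 and C9-O8 further on? Once 95% of the stretch of the path in which the bonds change lies behind, the electronic energy at B3LYP-D3(BJ)/def2-SVP in the gas phase has come to 13.2 kcal/mol above the minimum at the reactant end of the path; C5-C2 measures 2.34 Å (bond order 0.09), C9-O8 measures 2.46 Å (0.03). At 95% of that stretch the path is not yet at its end: the energy there lies 22.6 kcal/mol above the minimum at the product end of the path. The step ends with a -9.4 kcal/mol reaction energy in electronic energy between the minima at the two ends of the path at B3LYP-D3(BJ)/def2-SVP in the gas phase.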